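Student: If a paper quotes a barrier for this rearrangement, how far does that number depend on the level at which it was obtained?

Tutor: Begin with the bonds. In the reactant `Brc1ccc([C:6]([O:1][CH2:9][CH:3]=[CH2:7])=[CH2:2])cc1` one new bond has to be made, C2-C7, which forms between two methylene ends. One bond has to go, O1-C9, which breaks between the ether oxygen and the allylic methylene group. The other four bonds of the chain adjust. C6-O1 rises to a double bond, and C9-C3 rises to a double bond. C2-C6 drops to a single bond, and C3-C7 drops to a single bond. The result is the ketone `Brc1ccc([C:6](=[O:1])[CH2:2][CH2:7][CH:3]=[CH2:9])cc1`, in which the bromophenyl group still stands on C6 and takes no part in the change of bonds.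

Written as a whole, the step is `Brc1ccc([C:6]([O:1][CH2:9][CH:3]=[CH2:7])=[CH2:2])cc1>>Brc1ccc([C:6](=[O:1])[CH2:2][CH2:7][CH:3]=[CH2:9])cc1`. At the saddle point the reacting atoms O1, C6, C2, C7, C3 and C9 form a ring of six atoms, and its shape is a chair. The saddle point and the minima on both sides were optimised at B3LYP-D3(BJ)/def2-SVP in the gas phase. Each of the other levels is a single point on those optimised structures.

Now your question splits into several. What does another basis set with the same method do to the barrier? What does each of the other methods do to it? And how high does the barrier stand in each case?

A word on conventions is needed here: unless something else is named, an energy here is an electronic energy at B3LYP-D3(BJ)/def2-SVP in the gas phase, and a barrier is counted from the reactant at its lowest located minimum.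

Take the shifts in order of the names, starting from the level of the geometry. For the nearest relative, set against B3LYP-D3(BJ)/def2-SVP, B3LYP/6-31G(d)//B3LYP-D3(BJ)/def2-SVP raises the barrier, counted from the reactant at its lowest located minimum, by 2.0 kcal/mol, both in electronic energy in the gas phase. With the triple-zeta basis set, set against B3LYP-D3(BJ)/def2-SVP, B3LYP-D3(BJ)/def2-TZVP//B3LYP-D3(BJ)/def2-SVP moves the barrier, counted from the reactant at its lowest located minimum, by 0.6 kcal/mol, which counts as about the same, both in electronic energy in the gas phase. Then come the two levels built on other methods. For one of them, set against B3LYP-D3(BJ)/def2-SVP, M06-2X/def2-TZVP//B3LYP-D3(BJ)/def2-SVP raises the barrier, counted from the reactant at its lowest located minimum, by 5.8 kcal/mol, both in electronic energy in the gas phase. For the remaining one, set against B3LYP-D3(BJ)/def2-SVP, ωB97X-D/def2-TZVP//B3LYP-D3(BJ)/def2-SVP raises the barrier, counted from the reactant at its lowest located minimum, by 5.5 kcal/mol, both in electronic energy in the gas phase.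

With the shifts in hand, you can look at the barriers themselves, in the same order of levels. For this chair saddle point, the barrier in electronic energy above the reactant at its lowest located minimum in the gas phase, always with the saddle point and the minima on both sides as optimised at B3LYP-D3(BJ)/def2-SVP, comes to 24.1 kcal/mol at B3LYP-D3(BJ)/def2-SVP, 26.1 kcal/mol at B3LYP/6-31G(d), 23.5 kcal/mol at B3LYP-D3(BJ)/def2-TZVP, 29.8 kcal/mol at M06-2X/def2-TZVP and 29.5 kcal/mol at ωB97X-D/def2-TZVP.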